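`C[C:5]([C:4](N)=[O:6])=[C:8](O)O`

On the drawn reactant, C8 carries two hydroxyl groups, its neighbour C5 carries a methyl group, and C4, the next carbon along, carries an amino group and the carbonyl oxygen O6: `C[C:5]([C:4](N)=[O:6])=[C:8](O)O>>C[C:5]1=[C:4](N)[O:6][C:8]1(O)O`. The bonds that change in this step: a carbon-oxygen bond forms, a carbon-carbon single bond becomes a double bond, a carbon-carbon double bond becomes a single bond and a carbon-oxygen double bond becomes a single bond; the members of its class, steps that start from one molecule, drawn from a public data set and recomputed here, share this pattern. In the steps of one class the same bonds change and the same ones share an atom; the members have at most 8 non-hydrogen atoms. The reactant is one open-chain molecule, built on the carbon-carbon double bond between C5 and C8, with an amide group on C5. The carbonyl carbon of that amide is C4, tied to C5 by a single bond, which places the carbon-oxygen double bond and the carbon-carbon double bond on neighbouring carbons. O6 and C8 are unbonded in the reactant, and the shortest way from one to the other runs through C4 and C5. In the step, the new bond C8-O6 forms. C8-C5 drops to a single bond, C4-C5 rises to a double bond, and C4-O6 drops to a single bond. The product is a ring closed through C5, C4, O6 and C8. In it, C8 now bears O6 beside its two hydroxyl groups, C4 bears the amino group and a singly bonded O6, and C5 bears the methyl group and the double bond to C4. In this class one molecule passes through the saddle point; its barriers here are measured from the minimum at the reactant end of the path, at B3LYP-D3(BJ)/def2-SVP, gas phase, on that level's own geometries and harmonic frequencies. A barrier with zero-point energy is the electronic barrier plus the change in the energy that vibrations retain at absolute zero. This step's barrier: 57.7 kcal/mol in electronic energy, 57.3 kcal/mol with zero-point energy; the correction is -0.4 kcal/mol. 108 steps of the class are counted: their median correction is -0.9 kcal/mol, and four of five run from -1.6 kcal/mol to -0.3 kcal/mol; this step's correction lies inside that range. A margin of 0.7 kcal/mol around the electronic barrier less 0.9 kcal/mol took in at least four in five of these steps: keep it for a further step. Applied here the rule yields 56.8 kcal/mol, the calculation 57.3 kcal/mol; that leaves 0.5 kcal/mol, which is inside the margin.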